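For the reaction `C[C:3](C)=[CH2:8].Fc1cc(F)cc([C:2](=[O:1])[O:4][OH:7])c1>>C[C:3]1(C)[CH2:8][O:7]1.Fc1cc(F)cc([C:2]([OH:1])=[O:4])c1`, what does replacing one methyl group on C3 by a difluoromethyl group do to the barrier and to the transition state?

In the alkene `[CH2:8]=[C:3](C)C`, C3 bears two methyl groups and C8 is a methylene end. In the alkene `[CH2:8]=[C:3](C)C(F)F`, C3 bears one methyl group and one difluoromethyl group, and C8 is the same methylene end. The peroxyacid `[O:1]=[C:2]([O:4][OH:7])c1cc(F)cc(F)c1` is common to both reactions. As drawn, C8-O7, C3-O7 and H7-O1 form, while O7-O4 and O7-H7 break. The new group therefore sits directly on a reacting atom.

The forecaster reasoned that the peroxyacid acts as the electrophile. It expected the electron richness of the alkene to control the barrier. The two fluorines should pull electron density out of the pi bond on C3. The forecaster judged that this alkene would be the poorer nucleophile toward the peroxyacid oxygen. The forecaster expected the methyl member to have the lower barrier, and it reasoned that the gap would be the size typical of replacing an alkyl donor by an inductively withdrawing group at the reacting carbon.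

Unless something else is named, an energy here is an electronic energy at ωB97M-V/def2-TZVP on geometries from B3LYP-D3(BJ)/def2-SVP in the gas phase and a barrier is counted from the separated molecules. As for the ordering of the two members, the blind forecast that the methyl member would have the lower barrier holds: the barrier in electronic energy above the separated molecules at ωB97M-V/def2-TZVP//B3LYP-D3(BJ)/def2-SVP in the gas phase for the methyl member, 18.8 kcal/mol, is lower than that for the difluoromethyl member, 23.3 kcal/mol. The blind forecast of 3.0 kcal/mol for the gap by which the methyl member would lie below the other, both barriers taken in electronic energy above the separated molecules at ωB97M-V/def2-TZVP//B3LYP-D3(BJ)/def2-SVP in the gas phase, came out 1.5 kcal/mol too small, which counts as a hit. Set side by side, the barrier in electronic energy above the separated molecules at ωB97M-V/def2-TZVP//B3LYP-D3(BJ)/def2-SVP in the gas phase of the difluoromethyl member lies 4.5 kcal/mol above that of the methyl member.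

The transition states can now be read bond by bond. Charges are IAO charges and bond orders are Wiberg bond orders in the IAO basis, at B3LYP-D3(BJ)/def2-SVP. The carbon that carries the new group is C3, and the bond to ask about is C3-O7. Here C3-O7 stands at 26% of its change in bond order at the transition state of the methyl member, and C3-O7 stands at 31% of its change in bond order at the transition state of the difluoromethyl member. Turning to the methylene end, at the transition state of the difluoromethyl member, C8-O7 and C3-O7 are about equally far along, and at the transition state of the methyl member, O7-H7 is less advanced than C8-O7.

The transfer of H7 comes next: H7-O1 and O7-H7 are about equally far along at the transition state of the difluoromethyl member. At the peroxide bond, at the transition state of the methyl member, O7-H7 is less advanced than O7-O4, and at the transition state of the difluoromethyl member, O7-O4 is further along than O7-H7. Across the pair, the two members are about the same in the share of its change in bond order that C8-O7 has made, the share of its change in bond order that H7-O1 has made, the share of its change in bond order that O7-H7 has made, the share of its change in bond order that O7-O4 has made, the charge on O7, the charge on H7, the charge on O4 and the charge on O1, all at the transition state.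

The two alkene carbons remain. On the substituted carbon, the charge on C3 at the transition state of the methyl member, 0.15 e, is more positive than that at the transition state of the difluoromethyl member, 0.10 e. At the methylene end, the charge on C8 at the transition state of the difluoromethyl member, -0.19 e, is more positive than that at the transition state of the methyl member, -0.22 e.

Along the path, the transition state is early in both members. For the end of the step, the reaction energy in electronic energy between the separate, relaxed molecules of the two sides at ωB97M-V/def2-TZVP//B3LYP-D3(BJ)/def2-SVP in the gas phase for the methyl member, -52.4 kcal/mol, and that for the difluoromethyl member, -51.5 kcal/mol, are about the same. Finally, the barrier in electronic energy above the separated molecules at B3LYP-D3(BJ)/def2-SVP in the gas phase for the methyl member, 8.6 kcal/mol, is lower than that for the difluoromethyl member, 12.3 kcal/mol.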